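Let us name what has to be made and broken, with the reaction on the board: `c1(CNc2ccc(nc2)[CH:4]=[O:6])cc(ccc1)Cl.[C:11](=O)([C@H]1[N:2](/[CH:1]=[CH:8]\C)CCC1)[OH:7]>>[O-:7][C:11]([C@H]1/[N+:2](=[CH:1]/[C@@H:8]([C@H:4](c2ccc(NCc3cccc(c3)Cl)cn2)[OH:6])C)CCC1)=O`. Two bonds have to be made and one broken: C4-C8 forms, O6-H7 forms, H7-O7 breaks. Alongside them, C1-C8 drops to a single bond, N2-C1 turns into a double bond, and O6-C4 drops to a single bond. The aldehyde carbon C4 of the substrate bonds to C8 of the propanal proline enamine, and H7 leaves O7 for O6. In the product N2 carries a positive charge and O7 a negative one, within one molecule. As drawn, the step is an addition of a proline enamine to an aldehyde.

How high is the saddle point of this step, and what do we mean by high? Which kind of energy do we quote, and from which zero do we count? To put a number on it we need a convention: barriers start from the isolated molecules, as gas-phase electronic energy, except where stated. Both geometries and energies were obtained with a neural network potential named OrbMol v2. The calculation gives this step a 4.4 kcal/mol barrier, in electronic energy, above the separated molecules. The path began from one initial conformer.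

Next we go from the bare electronic energy to free energy. The treatment of low modes after Grimme gives each vibration an entropy between that of a harmonic oscillator and that of a free rotor, closer to the rotor the softer the vibration, while zero-point energy and enthalpy stay harmonic. The saddle point then carries a 20.3 kcal/mol barrier, in free energy (Grimme's treatment of low modes, 298 K, 1 atm), above the separate molecules. Free energy in place of electronic energy lifts the barrier counted from the separate molecules by 15.9 kcal/mol.

Now the question of the zero: from where is the barrier counted? The separated molecules are one answer, and the calculation holds a second. With the zero moved, the saddle point has a 13.3 kcal/mol barrier, in electronic energy, above the partners' complex. Counting from the complex of the two partners instead of the separated molecules adds 8.9 kcal/mol to the electronic barrier. The same saddle point also has a 14.5 kcal/mol barrier, in free energy, above the partners' complex.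

Where does the step lead? It has a reaction energy of -0.4 kcal/mol, in electronic energy, from one end of the path to the other (a count that starts at the reactant complex). The potential imitates ωB97M-V with def2-TZVPD. To match DFT on like steps, the energy of the saddle point was lowered by three tenths of a kcal/mol. Zero-point energy is missing from the electronic energies, while a hydrogen moves in this step.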